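How high is the barrier when this ring loses dinitrogen, and which of the several possible numbers do I quote?

Let us read the drawing before we touch any number: `FC(F)[C:6]1=[CH:2][C@@H:3](c2ccccc2)[N:9]=[N:8][CH2:4]1>>FC(F)[C:6](/[CH:2]=[CH:3]\c1ccccc1)=[CH2:4].[N:9]#[N:8]`. C3 carries the phenyl group and is bonded to N9. C4 is a plain methylene bonded to N8. C6 carries the difluoromethyl group and is double-bonded to C2. The ring holds six atoms, and N8 and N9 sit in it joined by a double bond.

The step drawn here, read from left to right, is a retro-Diels-Alder loss of dinitrogen from a 3,6-dihydropyridazine to a diene.

So C3-N9 and C4-N8 break. C3-C2 rises to a double bond, and C6-C4 rises to a double bond. C2-C6 drops to a single bond, and N8-N9 rises to a triple bond.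

From the structures alone, one would expect a strongly exothermic step. The forecaster reasoned that dinitrogen would be an exceptionally stable product. It expected the weak azo linkage to go and the new diene to be conjugated with the phenyl group. It expected the loss of dinitrogen to be facile, with electrons delocalized over the breaking and forming bonds. The phenyl group on C3 should help as C3-N9 lengthens. Breaking two bonds to nitrogen should still cost real energy before the gain comes.

One convention comes first: barriers are counted from the reactant at its lowest located minimum; unless something else is named they are given in electronic energy, in the gas phase, at ωB97M-V/def2-TZVP//B3LYP-D3(BJ)/def2-SVP. The saddle point carries a 13.6 kcal/mol barrier in electronic energy above the reactant at its lowest located minimum at ωB97M-V/def2-TZVP//B3LYP-D3(BJ)/def2-SVP in the gas phase.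

The blind forecast of 24.0 kcal/mol for the barrier in electronic energy above the reactant at its lowest located minimum at ωB97M-V/def2-TZVP//B3LYP-D3(BJ)/def2-SVP in the gas phase was 10.4 kcal/mol too high.

Zero-point energy comes in next, and the calculation has an 11.7 kcal/mol barrier in electronic energy with zero-point energy above the reactant at its lowest located minimum at ωB97M-V/def2-TZVP//B3LYP-D3(BJ)/def2-SVP in the gas phase. Enthalpy comes to an 11.8 kcal/mol barrier in enthalpy above the reactant at its lowest located minimum at ωB97M-V/def2-TZVP//B3LYP-D3(BJ)/def2-SVP in the gas phase. Free energy brings an 11.8 kcal/mol barrier in free energy (harmonic, 1 atm) above the reactant at its lowest located minimum at ωB97M-V/def2-TZVP//B3LYP-D3(BJ)/def2-SVP in the gas phase. The treatment of the low modes then gives an 11.7 kcal/mol barrier in free energy (low modes after Grimme, 1 atm) above the reactant at its lowest located minimum at ωB97M-V/def2-TZVP//B3LYP-D3(BJ)/def2-SVP in the gas phase.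

The standard state of a free energy is the reference it is counted against: a fixed pressure for a gas, a fixed concentration for a dissolved species. Moved to that reference, the harmonic treatment gives an 11.8 kcal/mol barrier in free energy (harmonic, 1 M) above the reactant at its lowest located minimum at ωB97M-V/def2-TZVP//B3LYP-D3(BJ)/def2-SVP in the gas phase. The low-mode treatment gives an 11.7 kcal/mol barrier in free energy (low modes after Grimme, 1 M) above the reactant at its lowest located minimum at ωB97M-V/def2-TZVP//B3LYP-D3(BJ)/def2-SVP in the gas phase.

Now to where the step leads. The path has a -36.4 kcal/mol reaction energy in electronic energy between the minima at the two ends of the path at ωB97M-V/def2-TZVP//B3LYP-D3(BJ)/def2-SVP in the gas phase. The same two minima show a -32.9 kcal/mol reaction energy in electronic energy between the minima at the two ends of the path at B3LYP-D3(BJ)/def2-SVP in the gas phase. The separated molecules have a -34.9 kcal/mol reaction energy in electronic energy between the separate, relaxed molecules of the two sides at ωB97M-V/def2-TZVP//B3LYP-D3(BJ)/def2-SVP in the gas phase.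

The blind forecast of -55.0 kcal/mol for the reaction energy in electronic energy between the separate, relaxed molecules of the two sides at ωB97M-V/def2-TZVP//B3LYP-D3(BJ)/def2-SVP in the gas phase was 20.1 kcal/mol too low.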